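The step as drawn is `COc1ccc([Se:7]C)cc1.C[C:3](=[O:4])[O:5][OH:6]>>COc1ccc([Se@@:7](C)=[O:6])cc1.C[C:3]([OH:4])=[O:5]`. As drawn, from left to right, this step is an oxidation of a selenide to the selenoxide by a peracid.

On the left, Se7 in `COc1ccc([Se:7]C)cc1` has two neighbours: a methyl group and a benzene ring that bears a methoxy group para to the selenium. The partner `C[C:3](=[O:4])[O:5][OH:6]` is peracetic acid. Its C3 carries a methyl group, a double bond to O4 and a single bond to O5, and O5 leads through the peroxide link to O6, the terminal oxygen, which bears H6. On the right stand two molecules. The selenoxide `COc1ccc([Se@@:7](C)=[O:6])cc1` has three neighbours at Se7, namely the methyl group, the ring and O6, and the drawing gives that atom a defined configuration. The other product, `C[C:3]([OH:4])=[O:5]`, is acetic acid, with C3 bonded to its methyl group, O5 and O4, and with the former H6 on O4. All four species are drawn neutral, with no formal charges.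

Two bonds are new on the product side: Se7-O6, drawn double, and H6-O4. Two bonds are gone: O6-O5 and O6-H6. O6 passes from O5 to Se7, which places one of the three oxygen atoms of the peracid on selenium. H6 passes from O6 to O4, and both of these oxygens belong to the peracid, where O5 and C3 link them. At C3, the bond C3-O4 drops to a single bond and O5-C3 rises to a double bond.

The comparison is of electronic energies in the gas phase; the geometries come from B3LYP-D3(BJ)/def2-SVP and stay the same at both levels; by reaction energy is meant the difference between the separate, relaxed molecules of the two sides. This step's reaction energy is -24.8 kcal/mol at B3LYP/def2-SVP and -25.8 kcal/mol at B3LYP-D3(BJ)/def2-SVP: a shift of -1.0 kcal/mol. Within the class, over 36 counted steps, shifts run from -1.5 kcal/mol to -0.8 kcal/mol in eight cases of ten, with a median of -1.0 kcal/mol; this step, one of those counted, lies inside that span. With a further step of this class in hand, the estimate of the reaction energy at B3LYP-D3(BJ)/def2-SVP is the value at B3LYP/def2-SVP less 1.0 kcal/mol, usually to within 0.5 kcal/mol, as far as that span reaches from the median; the margin is on the shift between the two levels alone, not on how accurate either level is. Worked on this step, -24.8 kcal/mol less 1.0 kcal/mol makes -25.8 kcal/mol: the value at B3LYP-D3(BJ)/def2-SVP, to the tenth.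

How often such an estimate holds was counted on some computed cases of the class; for further cases it may hold less often.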